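The exam question: for the step `[CH2:6]([c:1]1occc1)CC(=O)c1ccc(C[C@H]2C(=O)NC(S2)=O)cc1.c12c(cccc1)C([N:7](C2=O)[O:3])=O>>c1cco[c:1]1[CH:6]CC(c1ccc(cc1)C[C@H]1C(NC(=O)S1)=O)=O.[N:7]1(C(=O)c2ccccc2C1=O)[OH:3]`, how long are the bonds that change at the transition state, and how high does the barrier lie?

Which atom gives up H6, and which atom receives it? The drawn structures answer this at once. In the substrate H6 sits on C6, and in the products it sits on O3. C6-H6 breaks and H6-O3 forms. In kind, the step is a hydrogen atom transfer to the phthalimide N-oxyl radical.

Which groups stand next to these atoms? C6 is a methylene carbon. It carries C1 of the furan ring on one side and, on the other, a second methylene group attached to the ketone carbonyl. That ketone hangs on a benzene ring, and the sulfur-containing ring with its two carbonyl groups lies at the far side of that benzene ring. In the phthalimide oxyl, O3 is the radical centre, bonded to N7, and N7 stands between two carbonyl groups. In the products the radical centre is C6, beside the furan ring, and O3 bears the former H6.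

How long are the two reacting bonds? The substrate has C6-H6 measuring 1.09 Å at the path's start. The saddle point of the calculation finds H6-O3 measuring 1.25 Å and C6-H6 at 1.30 Å at the transition state. On the oxygen side, the computed structure gives H6-O3 at 0.97 Å at the product end.

Do the bonds beside the reacting atoms change too? The bond from the radical carbon to the furan ring appears with a C6-C1 separation of 1.49 Å at the reactant end, then C6-C1 at 1.44 Å at the transition state and C6-C1 at 1.38 Å at the product end of the path. On the other partner the computation shows an N7-O3 length of 1.25 Å at the path's start, then N7-O3 at 1.32 Å at the saddle point and N7-O3 at 1.37 Å at the product end of the path.

Now the energies. For these, the measure is gas-phase electronic energy, from the partners' complex. The source of both energies and geometries is a neural network potential, OrbMol v2. The potential approximates ωB97M-V/def2-TZVPD. Electronic energies were corrected by a small network trained on related steps at the potential's target DFT level.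

What is the barrier? The answer to the exam question is a 21.7 kcal/mol barrier. One conformer and arrangement of the partners was followed, and a lower one may exist.

What is the energy balance of the step? The calculation arrives at an energy of reaction of 2.6 kcal/mol from one end of the path to the other, the products lying together as one complex. Zero-point energy is left out of the electronic energies, and a hydrogen moves in this step.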